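Look at `C[c:8]1[n:10][n:7][cH:2][n:6][n:5]1.C[C:1]#[C:3]C=O>>C[C@:8]12[N:10]=[N:7][C@H:2]([N:6]=[N:5]1)[C:1](C)=[C:3]2C=O`: C8-C3 and C2-C1 have to be made, and what has to be broken? As drawn, from left to right, this step is a Diels-Alder reaction of an azine with an alkyne.

Start on the left. What are the two molecules? The azine is a six-membered ring of four nitrogens and two carbons: the nitrogens stand in two pairs, N5-N6 and N10-N7, and each pair links C8 to C2. C8 carries a methyl group and C2 a hydrogen. The alkyne is a chain of four carbons, with C3-C1 as its triple bond: C1 bears a methyl group and C3 an aldehyde group.

What does each new bond join? C8-C3 joins the methyl-bearing ring carbon to the alkyne carbon with the aldehyde group. C2-C1 joins the ring carbon with the hydrogen to the alkyne carbon with the methyl group.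

And the breaking? No pair of bonded atoms comes apart as drawn; bonds change their order instead. C8-N5, C8-N10, N6-C2 and N7-C2 each drop to a single bond. N5-N6 and N10-N7 each rise to a double bond, and C3-C1 becomes a double bond.

What stands on the right? One molecule, a bicycle with C8 and C2 as its bridgeheads and three bridges of two atoms each.

Both reaction energies are differences between the separate, relaxed molecules of the two sides, product side less reactant side; energies, geometries and harmonic frequencies alike come from B3LYP-D3(BJ)/def2-SVP, gas phase; in this class two molecules become one. This step's reaction energy is -41.7 kcal/mol in electronic energy and -38.0 kcal/mol with zero-point energy: a correction of +3.7 kcal/mol. The correction is a change in zero-point energy, the energy that every vibration keeps even at absolute zero: two molecules end as one, so free motion has turned into further vibrations, and the product side holds more zero-point energy. For the 30,156 computed steps of whatever class in which two molecules become one, the largest with 28 non-hydrogen atoms, the correction has a median of +4.5 kcal/mol, and four in five lie between +3.4 kcal/mol and +5.6 kcal/mol; so the rule by the count of molecules reads, for a step of no known class: its electronic reaction energy plus 4.5 kcal/mol, with 1.1 kcal/mol as the margin. That count is mostly of cycloadditions, though, and a whole class of any kind can lie outside its margin. Within the class, over 182 counted steps, the correction has its median at +3.5 kcal/mol; +3.0 kcal/mol to +3.9 kcal/mol holds four of five; this step lies inside that range. The reaction energy with zero-point energy of a further step of this class is estimated as its electronic reaction energy plus 3.5 kcal/mol, the margin being 0.5 kcal/mol, that range's farthest reach from its median, which covers at least four in five of the counted steps; it is the correction's spread that the margin measures: how accurate the reaction energy is at this level is another matter. On this step, by the count of molecules alone, -41.7 kcal/mol plus 4.5 kcal/mol gives -37.2 kcal/mol, which lies 0.8 kcal/mol from the computed -38.0 kcal/mol: inside the count's margin of 1.1 kcal/mol. With the class's median instead, -41.7 kcal/mol plus 3.5 kcal/mol makes -38.2 kcal/mol, 0.2 kcal/mol away from the computed -38.0 kcal/mol, inside the class's margin of 0.5 kcal/mol; of the two the class's rule lands nearer.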